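Take the forecaster's seat for a moment. What could it see? It had the structures, the bonds that change and the question asked; hidden from it was every number of the calculation. You get the same view: `CC(C)(C)O[C@@:4](Oc1ccccc1)([N@@H+:6](Cc1ccccc1)[C@H]1[C@@H]2[C@H]3C[C@@H]4[C@H]5[C@H]6C[C@](O)([C@@H]1[C@H]6[C@@H]35)[C@@H]42)[O-:9].[c:2]1([nH:5]cccc1)=[O:8]>>c1cccc(c1)C[N:6]([C@@:4](OC(C)(C)C)(Oc1ccccc1)[OH:9])[C@@H]1[C@@H]2[C@@]3(O)C[C@H]4[C@@H]2[C@H]2[C@H]5[C@@H]1[C@@H]3[C@H](C5)[C@H]24.c1cc[n:5][c:2](c1)[OH:8]`. The change drawn is a proton relay by way of 2-pyridone that turns a zwitterionic tetrahedral adduct into the neutral one.

Read the drawing with me. In the substrate, C4 carries a tert-butoxy oxygen, a phenoxy oxygen, the negatively charged O9 and the positively charged N6. N6 bears H6, a benzyl group and a polycyclic group. In the pyridone, N5 bears H5 and C2 carries O8. Which bonds change? Two form, O9-H5 and H6-O8, and two break, N6-H6 and N5-H5. In the products, the former H5 sits on O9, the former H6 sits on O8 and N6 is neutral.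

Now follow the forecaster's reasoning. The forecaster reasoned that charges held on nearby atoms should be unfavourable in the gas phase. It concluded that neutralising them should give a low barrier. The forecaster pictured the pyridone bridging the two charged sites with both protons in place. It argued that a very short contact between the partners should keep the barrier low as well.

And what of H5 at the saddle point? The forecaster reasoned that O9 should be the strongest base present. It judged the nitrogen-hydrogen bond of the pyridone to be fairly acidic. So H5 should have moved a good distance toward O9. The forecaster thought the oxygen substituents on C4 should weaken the basicity of O9 somewhat. H5 should then sit near the middle between N5 and O9, with N5-H5 stretched and somewhat shorter than O9-H5.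

Now turn to the calculation. The origin of structures and energies is OrbMol v2 (a neural network potential). Keep one convention in mind: energies are gas-phase electronic energy, measured from the starting minimum; at the start of the path the molecules lie together as one complex. How high is the barrier? The calculation shows a barrier that comes to 8.3 kcal/mol. The blind guess of 2.5 kcal/mol for the barrier was 5.8 kcal/mol too low. And the two sides of the step? The step as drawn carries a 1.1 kcal/mol reaction energy from the first minimum to the last, the products staying together as one complex. The barrier is counted from a single arrangement and conformer of the partners, and a lower one is not ruled out.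

Next, look inside the saddle point. The bond orders are of Wiberg's kind, taken from GFN2-xTB. How far have the bonds changed there? For H6, you find a bond order of 0.58 for N6-H6 in the transition structure beside a bond order of 0.30 for H6-O8. For H5, you find a bond order of 0.19 for N5-H5 beside a bond order of 0.67 for O9-H5. The two heavy-atom bonds show a bond order of 1.08 for C4-O9 and a bond order of 1.33 for O8-C2.

Now the lengths, proton by proton. Take H6 on the nitrogen side: the structures give N6-H6 measuring 1.04 Å in the path's first minimum and N6-H6 at 1.17 Å at the saddle. On the oxygen side of H6, they give H6-O8 measuring 1.37 Å at the saddle point and H6-O8 at 0.99 Å in the path's last minimum. Turn to H5, where the calculation returns N5-H5 measuring 1.04 Å at the reactant end of the path and N5-H5 at 1.55 Å at the saddle point. The forecast of 1.20 Å for N5-H5 proved 0.35 Å too short. What about the oxygen that receives H5? The product structure has O9-H5 of length 0.99 Å in the path's last minimum, and the saddle point has an O9-H5 distance of 1.05 Å in the transition state. The guess of 1.32 Å for O9-H5 came out 0.27 Å too long. The potential was fitted to ωB97M-V with def2-TZVPD. The energy of the saddle point was lowered by three tenths of a kcal/mol, to match DFT on steps of this kind. The electronic energies contain no zero-point energy, while a hydrogen moves in this step.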